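We begin with what is drawn on the board: `[C@@H]1([C@@H]([C@H](OC)c2ccccc2)O[C@@H]2CC(O[C@H]12)=O)[OH:3].[C:6]([n+:7]1ccc(N2CCCC2)cc1)(=O)C(C)C.C(C)(=O)[O-:2]>>[C@H]12[C@H](OC(=O)C1)[C@@H]([O:3][C:6](=O)C(C)C)[C@@H]([C@@H](c1ccccc1)OC)O2.[OH:2]C(=O)C.c1cc(cc[n:7]1)N1CCCC1`. The change drawn is an acyl transfer from an acyl pyridinium ion to an alcohol, with a carboxylate taking the proton. On the left we have a secondary alcohol, with O3 carrying H3, on a fused bicyclic lactone. The side chain of that bicycle holds a methoxy group and a phenyl ring. Next to it stands a cation, where the carbonyl carbon C6 of an isobutyryl group is bonded to the ring nitrogen N7 of a pyridinium bearing a pyrrolidine ring. The third partner is the acetate, with its formal negative charge on O2. Comparing the two sides of the arrow, O3-C6 forms and H3-O2 forms, while C6-N7 breaks and O3-H3 breaks.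

What would someone make of this with only a pen? The forecaster had the structures, the bonds that change, the method and the questions, and no number. The forecaster pictured a tight ion pair on the reactant side. It reasoned that the charges would be neutralised and that the step should run strongly downhill. That should keep the barrier down, and the reorganising of the ion pair should push it up. The forecaster reasoned that the isopropyl group and the secondary alcohol would add a cost to the approach of O3. The forecaster expected C6-N7 to be clearly stretched at the transition state. It pictured C6 pyramidalising there as the pyridine began to leave. The forecaster reasoned that attack by O3 would make the hydroxyl group much more acidic, so the proton should have moved some distance toward the acetate. The forecaster judged acetate a weak base next to an alkoxide, so the transfer should be incomplete at the saddle point.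

With that on the board, we turn to the calculation. OrbMol v2 (a neural network potential) supplied the structures and energies. The potential was trained to match ωB97M-V/def2-TZVPD. A small network trained on related steps at the potential's target DFT level corrected the electronic energies. Values are gas-phase electronic energy, measured from the starting minimum; at the start of the path the molecules form one complex.

Now the height of the step. We arrive at a 7.8 kcal/mol barrier. The blind guess of 13.0 kcal/mol for the barrier lies 5.2 kcal/mol over the calculated value. For the balance of the whole step we write down a -13.4 kcal/mol reaction energy, from the first minimum to the last, the products staying together as one complex. The start is one located arrangement of the partners, in one conformer, which need not be the lowest.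

Let us turn to the heavy atoms around C6. The new bond to the alcohol oxygen appears with O3-C6 of length 1.97 Å at the saddle point, and the product has O3-C6 at 1.35 Å at the path's end. The Wiberg bond orders are those of GFN2-xTB. Around C6 the saddle point carries an O3-C6 bond order of 0.32 at the saddle, beside a C6-N7 bond order of 0.83. For the bond to the pyridine nitrogen we note C6-N7 at 1.46 Å at the reactant end, then C6-N7 at 1.53 Å in the transition state. The forecast of 1.90 Å for C6-N7 is 0.37 Å longer than the calculated value.

That leaves the proton, H3, between its two oxygens. On the acetate side we read H3-O2 at 1.03 Å in the transition structure, and the acetic acid of the product has H3-O2 at 0.99 Å at the path's product end. The bond orders around H3 in the transition state are an H3-O2 bond order of 0.70 at the saddle and an O3-H3 bond order of 0.13. On the alcohol side we write O3-H3 at 1.01 Å at the path's start, then O3-H3 at 1.52 Å in the transition state. The guess of 1.18 Å for O3-H3 is 0.34 Å shorter than the calculated value. Electronic energies hold no zero-point energy, while a hydrogen moves in this step. Not drawn is a hydrogen bond at the end, from the former H3 to a carbonyl oxygen (one bond from C6). At the end of this path the pyridine has left the carbon; a shallow tetrahedral adduct on the way is not ruled out at the reference level.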